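The reactant `C[C-:2]1C[C@:7](C)([NH2:9])[N:6]=[O+:1]1` is a five-membered ring made of O1, C2, a methylene carbon, C7 and N6. As drawn, C2 carries a methyl group and a formal negative charge, and its neighbour O1 carries a formal positive charge and a double bond to N6. C7, on the other side of the methylene carbon, bears a methyl group and the amino group N9.

The product `C[C:2]1([NH2:9])C[C:7](C)=[N:6][O:1]1` keeps the same five ring atoms. The amino group now stands on C2, and the formal charges are gone. So two bonds are redrawn around the nitrogen: C2-N9 forms and C7-N9 breaks. C2 and C7 are both joined to the methylene carbon. With N9 they make up the ring of four atoms in which the amino group passes from one carbon to the other.

What remains open can be put as questions. How high is the barrier for this shift? Where on the path does the transition state lie? How do the two bonds to N9 stand at chosen points along the way?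

Two conventions come before any number. For the energies, barriers are counted from the minimum at the reactant end of the path; unless something else is named they are given in electronic energy, in the gas phase, at B3LYP-D3(BJ)/def2-SVP. For the bonds, the charges are IAO charges and the bond orders are of Wiberg's kind, in the IAO basis.

The place to look is N9 and its two carbon partners, on the reactant side of the path. The calculation gives this: 23% into the stretch of the path in which the bonds change, the electronic energy at B3LYP-D3(BJ)/def2-SVP in the gas phase stands at 18.6 kcal/mol above the minimum at the reactant end of the path; C2-N9 is 2.14 Å long (bond order 0.24), C7-N9 is 1.56 Å long (0.85).

Where is the top of the path? According to the calculation, the transition state lies at 40% of the stretch of the path in which the bonds change. By the same calculation, judged by how far the bond changes have come, the transition state is early.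

How high is that top? The calculation gives a 22.3 kcal/mol barrier in electronic energy above the minimum at the reactant end of the path at B3LYP-D3(BJ)/def2-SVP in the gas phase. On the same geometries, the second method gives an 18.9 kcal/mol barrier in electronic energy above the minimum at the reactant end of the path at ωB97M-V/def2-TZVP//B3LYP-D3(BJ)/def2-SVP in the gas phase.

Does an intermediate or a second hump interrupt the passage of the amino group? In the calculation, the path has a single stage.

At what point does each of the two bonds to N9 reach the middle of its change? For the new bond, C2-N9 is half changed at 44% of the stretch of the path in which the bonds change. For the old bond, C7-N9 is half changed at 52% of that stretch.

What is left is the product side of the path. The things to look at there are again the two distances from N9 to its carbon partners, their bond orders, and the energy counted from the starting minimum. The calculation finds that 77% into the stretch of the path in which the bonds change, the electronic energy at B3LYP-D3(BJ)/def2-SVP in the gas phase stands at -0.6 kcal/mol above the minimum at the reactant end of the path; C2-N9 is 1.65 Å long (bond order 0.85), C7-N9 is 2.05 Å long (0.18).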